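B: What stands between the two sides of `N#C[C:9]#[N+:3][CH-:4][C:5](C(F)(F)F)=[O:1]>>N#C[c:9]1[n:3][cH:4][c:5](C(F)(F)F)[o:1]1`, and how high is it?

A: As drawn, from left to right, this step is a ring closure of a C-acyl nitrile ylide to an oxazole.

B: Take the left side atom by atom.

A: C9 carries the cyano group and is triply bonded to N3, which has a formal plus charge. N3 is joined to C4, a carbon with one hydrogen and a formal minus charge. C4 is joined to C5, which carries the trifluoromethyl group and is doubly bonded to O1.

B: And the right side?

A: A ring of five atoms. C9-O1 forms and closes it, and no bond breaks. C4-C5 rises to a double bond, C5-O1 drops to a single bond, and C9-N3 is drawn triple on the left and double on the right.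

B: How far apart are C9 and O1 at the saddle point, and how far has each bond moved there?

A: By bond order is meant the Wiberg bond order in the IAO basis, by charge the IAO charge, at B3LYP-D3(BJ)/def2-SVP. The optimised saddle point has a single imaginary frequency of 118i cm-1 and a C9-O1 distance of 2.49 Å at the transition state. The new bond stands with C9-O1 with a bond order of 0.18, and C9-O1 has covered 11% of the way to its product bond order. The other three bonds show C4-C5 with a bond order of 1.19, C9-N3 with a bond order of 2.10 and C5-O1 with a bond order of 1.68.

B: Which of the two ring-closing atoms gives electrons by that point? What do the charges say?

A: The open chain has C9 with a charge of 0.12 e at the reactant end of the path and O1 with a charge of -0.40 e. The saddle point has C9 with a charge of 0.15 e at the transition state and O1 with a charge of -0.40 e.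

B: Where between reactant and product does that place it?

A: The transition state is early.

B: How high is it, and where does the step end?

A: Energies are given in enthalpy at ωB97M-V/def2-TZVP//B3LYP-D3(BJ)/def2-SVP in the gas phase and a barrier is counted from the reactant at its lowest located minimum, unless something else is named. The calculation finds a 0.9 kcal/mol barrier at ωB97M-V/def2-TZVP//B3LYP-D3(BJ)/def2-SVP in the gas phase, in enthalpy, above the reactant at its lowest located minimum. The step ends with a reaction energy of -49.0 kcal/mol at ωB97M-V/def2-TZVP//B3LYP-D3(BJ)/def2-SVP in the gas phase, in enthalpy, between the reactant and the product, each at its lowest located minimum.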